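Three bonds form and two break in `c1csc([CH:6]=[CH2:9])c1.Fc1cc(F)cc([C:3](=[O:8])[O:7][OH:4])c1>>c1csc([C@H:6]2[CH2:9][O:4]2)c1.Fc1cc(F)cc([C:3]([OH:8])=[O:7])c1`: C9-O4, C6-O4 and H4-O8 are new, while O4-H4 and O4-O7 are lost. The step drawn here, read from left to right, is an epoxidation of an alkene by a peracid (the Prilezhaev reaction). In the alkene `c1csc([CH:6]=[CH2:9])c1`, C6 carries the thiophene ring, C9 is the methylene end, and a double bond joins the two. In the peracid `Fc1cc(F)cc([C:3](=[O:8])[O:7][OH:4])c1`, a chain runs from C3 through O7 to O4, O4 carries H4, and O8 is the carbonyl oxygen on C3. In the product `c1csc([C@H:6]2[CH2:9][O:4]2)c1`, O4 bridges C6 and C9, and C9-C6 drops to a single bond. In the acid `Fc1cc(F)cc([C:3]([OH:8])=[O:7])c1`, O8 carries the former H4, C3-O8 drops to a single bond, and O7-C3 rises to a double bond. Four of the five bonds named above meet at O4, and H4-O8 is the one that lies apart from it. Two matters stay open: where the transition state lies among these changes, and in what sequence the bonds on O4 and O8 move.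

For what comes next, by bond order is meant the Wiberg bond order in the IAO basis. The level here is B3LYP-D3(BJ)/def2-SVP in the gas phase and the kind of energy electronic energy, save where another is named; a barrier is measured from the complex of the two partners. Where, then, does the transition state lie on the stretch along which these bonds change? 25% of the stretch of the path in which the bonds change lies before the transition state. And how far have the forming and breaking bonds gone there on average? At the transition state the several forming and breaking bonds stand, on average, at 23% of their change in bond order; under 40% counts as early and over 60% as late, so it is early; the per cent of the stretch measures something else, the place on the way. The atoms to read at this place are O4, C9, C6 and O7: at 25% of the stretch of the path in which the bonds change the electronic energy at B3LYP-D3(BJ)/def2-SVP in the gas phase is 20.4 kcal/mol above the complex of the two partners, with C9-O4 at 1.96 Å (bond order 0.36), C6-O4 at 2.41 Å (0.15), H4-O8 at 1.71 Å (0.12), O4-H4 at 1.00 Å (0.74), O4-O7 at 1.80 Å (0.54). The calculation gives a barrier of 20.4 kcal/mol at B3LYP-D3(BJ)/def2-SVP in the gas phase, in electronic energy, above the complex of the two partners. A second computed figure stands beside it, a barrier of 29.5 kcal/mol at ωB97M-V/def2-TZVP//B3LYP-D3(BJ)/def2-SVP in the gas phase, in electronic energy, above the complex of the two partners.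

Which of the bonds on O4 stand further along at the transition state? At the transition state, C6-O4 is less advanced than C9-O4, and at the transition state, O4-H4 is less advanced than O4-O7. And H4-O8 against O4-H4? At the transition state, H4-O8 and O4-H4 are about equally far along. Do the bonds then change together or one after the other along the path? Along the path C9-O4 changes before C6-O4, and along the path O4-O7 changes before H4-O8. Along the path H4-O8 and O4-H4 change together. At which places on the stretch do O4-O7, C9-O4, C6-O4 and O4-H4 reach the middle of their change? O4-O7 is half changed at 27% of the stretch of the path in which the bonds change, and C9-O4 is half changed at 30% of that stretch. C6-O4 is half changed at 80% of that stretch, and O4-H4 is half changed at 83% of that stretch. The path runs in two stages through a single transition state, with no minimum between them.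

Now H4, O8 and C6 are the atoms to read: at 98% of the stretch of the path in which the bonds change the electronic energy at B3LYP-D3(BJ)/def2-SVP in the gas phase is 23.7 kcal/mol below the complex of the two partners, with C9-O4 at 1.39 Å (bond order 0.98), C6-O4 at 1.78 Å (0.68), H4-O8 at 1.01 Å (0.69), O4-H4 at 1.58 Å (0.17), O4-O7 at 2.47 Å (0.02). From the point at 98% of that stretch the energy has 26.0 kcal/mol yet to fall to the minimum at the product end of the path. In the calculation, the step has a reaction energy of -49.7 kcal/mol at B3LYP-D3(BJ)/def2-SVP in the gas phase, in electronic energy, between the minima at the two ends of the path.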